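Reading the drawing as a synthetic chemist, I start with the groups: in `C[C:6]1(C)[NH:4][CH:2](O)[CH2:3]1`, two methyl groups sit on C6, and a hydroxyl group and one hydrogen sit on C2. N4 carries one hydrogen and stands between C6 and C2. C3 is a methylene carbon between C2 and C6. The reactant is a saturated ring of four atoms, three carbons and one nitrogen. In that ring, C2 has oxygen and nitrogen on the same carbon, and C6 has no hydrogen at all. The step as drawn is `C[C:6]1(C)[NH:4][CH:2](O)[CH2:3]1>>C[C:6](C)=[NH:4].O[CH:2]=[CH2:3]`. What is called its class here: steps of two public data sets, computed anew, whose bonds form, break and change in order between the same elements and in the same pattern as this one's.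

All four ring bonds change. C6-C3 breaks and C2-N4 breaks. These two bonds share no atom, so the ring comes apart into two pieces of two ring atoms each. One molecule goes in and two come out, with no reagent added and no atom lost. C6-N4 rises to a double bond. That piece of the ring leaves as `C[C:6](C)=[NH:4]`, an imine whose carbon C6 bears the two methyl groups and whose nitrogen N4 bears its one hydrogen. C2-C3 rises to a double bond as well. That piece leaves as `[CH2:3]=[CH:2]O`, an enol with the hydroxyl group on C2 and two hydrogens on C3. The bonds to the methyl groups and the bond to the hydroxyl oxygen stay as drawn on both sides of the arrow. Each of the two new double bonds joins two atoms that were neighbours in the ring.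

Both barriers are electronic energies in the gas phase, counted from the minimum at the reactant end of the path, on geometries from B3LYP-D3(BJ)/def2-SVP. From M06-2X/def2-TZVP to ωB97M-V/def2-TZVP this step's barrier goes from 71.2 kcal/mol to 71.3 kcal/mol: by +0.1 kcal/mol. The 85 steps of its class computed alike show +0.6 kcal/mol in the median for that change, eight of ten between -0.3 kcal/mol and +1.7 kcal/mol: this step lies inside that span. Add the class's median to a barrier at M06-2X/def2-TZVP: in eight of ten or more of these steps the sum lay within 1.1 kcal/mol of the barrier at ωB97M-V/def2-TZVP; on a next step of the class allow for as much. This step's own sum, 71.8 kcal/mol, misses its barrier at ωB97M-V/def2-TZVP by 0.5 kcal/mol: within the allowance; with nothing added the two barriers lie 0.1 kcal/mol apart; this step is one of the 85 steps counted.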